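In `O=C(C(F)(F)F)[C:3]#[N+:9][S-:5]`, a carbonyl group bearing a trifluoromethyl group sits on C3, and the chain from C3 runs through N9, with a formal plus charge, to S5, with a formal minus charge. In `C[C:7](C)=[CH:1]CC#N`, two methyl groups sit on C7, while C1 carries one hydrogen and a methylene group bearing a cyano group. The right side holds one molecule, `C[C:7]1(C)[S:5][N:9]=[C:3](C(=O)C(F)(F)F)[C@H:1]1CC#N`.

As drawn, from left to right, this step is a 1,3-dipolar cycloaddition of a nitrile sulfide to an alkene.

Which bonds are new on the product side? C3-C1 forms, joining the carbon that bears the carbonyl group to the alkene carbon that bears the hydrogen. S5-C7 forms, joining the sulfur to the alkene carbon that bears the two methyl groups.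

Which bonds are gone? No pair of atoms bonded on the left stands apart on the right. C3-N9 is a triple bond on the left and a double bond on the right, and C1-C7 drops to a single bond.

What becomes of the formal charges? The product carries none, on N9 or on S5.

What does the product contain? Its ring has five members: one sulfur, one nitrogen and three carbons. Every atom of both reactants stands in this one molecule, and nothing is split off.

Which new stereocentre does the drawing show? C1 is drawn with a defined configuration in the product, whereas C7 bears two identical methyl groups and is no stereocentre.

The geometries, the harmonic frequencies and the energies all come from one level, B3LYP-D3(BJ)/def2-SVP in the gas phase; a reaction energy here is the product side's energy less the reactant side's, taken between the separate, relaxed molecules of the two sides; throughout this class two molecules become one.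

This step's reaction energy: -50.2 kcal/mol in electronic energy, -46.3 kcal/mol with zero-point energy; the correction is +3.9 kcal/mol.

Every vibration keeps some energy even at absolute zero, its zero-point energy; two molecules end as one, so free motion has turned into further vibrations, and the product side holds more zero-point energy.

Class aside, over 22,029 computed steps in which two molecules become one, none larger than 28 non-hydrogen atoms, +4.5 kcal/mol is the median correction, and from +3.4 kcal/mol to +5.6 kcal/mol lie four in five; for a similar step of a class not counted here: add 4.5 kcal/mol to its electronic reaction energy; margin 1.1 kcal/mol. That margin comes from the classes counted, most of them cycloadditions, and holds less often outside them.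

Counting this class alone, 792 steps give a median correction of +3.8 kcal/mol, four in five between +3.3 kcal/mol and +4.6 kcal/mol; this step lies inside that range.

For a further step of the class: add 3.8 kcal/mol to its electronic reaction energy to obtain the one with zero-point energy; margin 0.8 kcal/mol, as far as that range reaches from the median; the margins told here describe the correction's spread, not the reaction energy's accuracy.

Worked on this step, the rule by the count of molecules gives -45.7 kcal/mol; computed: -46.3 kcal/mol; 0.6 kcal/mol apart, inside the count's margin of 1.1 kcal/mol.

The class's rule on this step: -50.2 kcal/mol plus 3.8 kcal/mol gives -46.4 kcal/mol, 0.1 kcal/mol from the computed -46.3 kcal/mol, inside the class's margin of 0.8 kcal/mol; of the two the class's rule lands nearer. For steps of this kind the more reliable ωB97M-V/def2-TZVP puts the electronic reaction energy about 8 kcal/mol lower than B3LYP-D3(BJ)/def2-SVP does, which would make it about -58 kcal/mol for this step.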